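Take the two reactions as drawn. Here is the one with the (trimethylsilyl)methyl group: `C[Si](C)(C)C[N@H+:4](C)[BH3-:6].O=[C:5]=[O:3]>>C[Si](C)(C)C[N:4](C)[BH2:6].O=[CH:5][OH:3]`. And here is the one with the 4-bromophenyl group: `C[N@H+:4](c1ccc(Br)cc1)[BH3-:6].O=[C:5]=[O:3]>>C[N:4](c1ccc(Br)cc1)[BH2:6].O=[CH:5][OH:3]`. What sits on the reacting atoms? N4 carries H4, B6 carries H6, and N4 and B6 are joined to each other. N4 also holds a methyl group and the group that we vary. So the change stands directly on a reacting atom, and B6 is its neighbour. Carbon dioxide takes up both hydrogens: H4-O3 and H6-C5 form, while H4-N4 and B6-H6 break.

What would you predict from these structures alone? The forecaster reasoned that the barrier would depend mainly on how readily B6-H6 would release its hydride. The forecaster thought that the alkyl group would push electron density through N4 onto B6. The forecaster argued that the 4-bromophenyl ring would pull the nitrogen lone pair away from boron. The forecaster judged that a more acidic nitrogen-hydrogen bond would help the proton half, but that the hydride half would weigh more. The forecaster concluded that the (trimethylsilyl)methyl member would have the lower barrier, and it guessed a gap as well.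

Unless something else is named, an energy here is an electronic energy at ωB97M-V/def2-TZVP on geometries from B3LYP-D3(BJ)/def2-SVP in the gas phase and a barrier is counted from the separated molecules. The blind forecast that the (trimethylsilyl)methyl member would have the lower barrier does not hold: the barrier in electronic energy above the separated molecules at ωB97M-V/def2-TZVP//B3LYP-D3(BJ)/def2-SVP in the gas phase for the 4-bromophenyl member, 23.1 kcal/mol, is lower than that for the (trimethylsilyl)methyl member, 25.1 kcal/mol. As for the margin, the blind forecast of 3.0 kcal/mol for the gap by which the (trimethylsilyl)methyl member would lie below the other, both barriers taken in electronic energy above the separated molecules at ωB97M-V/def2-TZVP//B3LYP-D3(BJ)/def2-SVP in the gas phase, came out 5.0 kcal/mol too large. Between the two members, the barrier in electronic energy above the separated molecules at ωB97M-V/def2-TZVP//B3LYP-D3(BJ)/def2-SVP in the gas phase of the 4-bromophenyl member lies 2.0 kcal/mol below that of the (trimethylsilyl)methyl member. Set beside that, the barrier in electronic energy above the separated molecules at B3LYP-D3(BJ)/def2-SVP in the gas phase for the (trimethylsilyl)methyl member, 16.6 kcal/mol, is higher than that for the 4-bromophenyl member, 15.3 kcal/mol.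

Now go to the transition states. Bond orders are Wiberg bond orders in the IAO basis and charges are IAO charges, at B3LYP-D3(BJ)/def2-SVP. Start with the four reacting bonds, from the group's own atom outward. The optimised structures have 1.24 Å for H4-O3 and 1.21 Å for H6-C5 and 1.26 Å for H4-N4 and 1.59 Å for B6-H6 at the transition state of the (trimethylsilyl)methyl member, and 1.25 Å for H4-O3 and 1.24 Å for H6-C5 and 1.24 Å for H4-N4 and 1.53 Å for B6-H6 at the transition state of the 4-bromophenyl member. What do the two members share? The two members are about the same in the H4-O3 distance, the H6-C5 distance, the H4-N4 distance, the charge on H4, the charge on N4, the charge on H6 and the charge on O3, all at the transition state. Next comes B6-H6, the bond on the atom beside the change. B6-H6 at the transition state of the 4-bromophenyl member, 1.53 Å, is shorter than that bond at the transition state of the (trimethylsilyl)methyl member, 1.59 Å. On boron, the charge on B6 at the transition state of the 4-bromophenyl member, -0.08 e, is more negative than that at the transition state of the (trimethylsilyl)methyl member, -0.05 e. At C5 you find a charge of 0.48 e on C5 at the transition state of the (trimethylsilyl)methyl member and a charge of 0.50 e on C5 at the transition state of the 4-bromophenyl member.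

How do the bonds stand against each other within each member? B6-H6 is further along than H4-N4 at the transition state of the (trimethylsilyl)methyl member, and at the transition state of the (trimethylsilyl)methyl member, H4-N4 is less advanced than H6-C5. At the transition state of the 4-bromophenyl member, H4-N4 is less advanced than B6-H6, and at the transition state of the 4-bromophenyl member, H4-N4 is less advanced than H6-C5. Where on the path do the two saddle points stand? The transition state of the (trimethylsilyl)methyl member is late, and the transition state of the 4-bromophenyl member is central. And where does the step end? The reaction energy in electronic energy between the separate, relaxed molecules of the two sides at ωB97M-V/def2-TZVP//B3LYP-D3(BJ)/def2-SVP in the gas phase for the (trimethylsilyl)methyl member, 3.4 kcal/mol, is higher than that for the 4-bromophenyl member, -1.8 kcal/mol.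

Does the B6-H6 distance go along with the barrier here?

In this pair the lower barrier in electronic energy above the separated molecules at ωB97M-V/def2-TZVP//B3LYP-D3(BJ)/def2-SVP in the gas phase goes with the shorter B6-H6 distance at the transition state.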